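Two bonds have to be made in `CC[C:5]#[N+:6][N-:9]C.CC/[CH:8]=[CH:2]/C>>CC[C:5]1=[N:6][N:9](C)[C@@H:8](CC)[C@@H:2]1C`: C5-C2 and N9-C8. As drawn, from left to right, this step is a 1,3-dipolar cycloaddition of a nitrile imine to an alkene. The nitrile imine `CC[C:5]#[N+:6][N-:9]C` carries a formal positive charge on N6 and a formal negative charge on N9, with an ethyl group on C5 and a methyl group on N9. The alkene `CC/[CH:8]=[CH:2]/C` has a methyl group on C2 and an ethyl group on C8. C5 and N9 stand at the two ends of the chain C5, N6, N9, and C2 and C8 are the two carbons of the double bond. C5-C2 therefore links the carbon that bears the ethyl group of the nitrile imine to the carbon that bears the methyl group of the alkene. N9-C8 links the nitrogen that bears the methyl group to the carbon that bears the ethyl group of the alkene. C2-C8 drops to a single bond. C5-N6 is drawn triple in the nitrile imine and double in `CC[C:5]1=[N:6][N:9](C)[C@@H:8](CC)[C@@H:2]1C`. That drawn product holds a ring of five atoms, C5, N6, N9, C8 and C2, and keeps every atom of the two partners. In it the formal charges of N6 and N9 are gone.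

The drawn structures leave open where the transition state lies and how high it stands. In what comes next, the setting, unless another is named: electronic energy, B3LYP-D3(BJ)/def2-SVP, the gas phase, with a barrier measured from the complex of the two partners. Throughout, by bond order is meant the Wiberg bond order in the IAO basis.

The pairs to watch along the path are C5 with C2 and N9 with C8. At 3% of the stretch of the path in which the bonds change, the electronic energy at B3LYP-D3(BJ)/def2-SVP in the gas phase is 7.3 kcal/mol above the complex of the two partners, with C5-C2 at 2.69 Å (bond order 0.05), N9-C8 at 2.72 Å (0.05). Where does the transition state lie? The transition state is reached at 30% of the stretch of the path in which the bonds change. How far have the two forming bonds come there? At the transition state the two forming bonds stand, on average, at 22% of their change in bond order; under 40% counts as early and over 60% as late, so it is early; the per cent of the stretch measures something else, the place on the way. How high is the climb to that point? The calculation gives a barrier of 10.4 kcal/mol in electronic energy above the complex of the two partners at B3LYP-D3(BJ)/def2-SVP in the gas phase, set beside a barrier of 12.5 kcal/mol in electronic energy above the complex of the two partners at ωB97M-V/def2-TZVP//B3LYP-D3(BJ)/def2-SVP in the gas phase. The path runs in one stage.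

The atoms to read again are C5 and C2, N9 and C8. At 99% of the stretch of the path in which the bonds change, the electronic energy at B3LYP-D3(BJ)/def2-SVP in the gas phase is 40.4 kcal/mol below the complex of the two partners, with C5-C2 at 1.55 Å (bond order 0.96), N9-C8 at 1.66 Å (0.88). At 99% of that stretch the path is not yet at its end: the energy there lies 18.0 kcal/mol above the minimum at the product end of the path. The calculation finds a reaction energy that comes to -58.4 kcal/mol in electronic energy between the minima at the two ends of the path at B3LYP-D3(BJ)/def2-SVP in the gas phase.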